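As drawn, two bonds are at stake in `c1(NC(Nc2nccc[c:4]2[O-:7])=O)cc(C(F)(F)F)cc(C(F)(F)F)c1.C=C[CH2:2][Br:5]>>c1(NC(Nc2[c:4]([O:7][CH2:2]C=C)cccn2)=O)cc(cc(C(F)(F)F)c1)C(F)(F)F.[Br-:5]`: O7-C2 forms and C2-Br5 breaks. What happens here is an SN2 attack on an alkyl halide by an aryloxide. In the substrate, O7 carries the formal negative charge and is bonded to C4, a carbon of a six-membered ring with one ring nitrogen. In the allyl bromide, C2 is the methylene carbon that bears Br5 and adjoins the carbon-carbon double bond. In the product, O7 is bonded to both C4 and C2, and Br5 stands alone as bromide.

How high is the saddle point between these two sides? Is that one number, or does the answer shift with the kind of energy and with the zero of the count? To answer them, gas-phase electronic energy is meant, counted from the separate molecules, save where noted. The origin of both geometries and energies is OrbMol v2, a neural network potential. The step has a barrier of 2.9 kcal/mol above the separate molecules, in electronic energy. The barrier comes from one initial conformer.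

Next to the bare electronic energy stands free energy. The treatment of low modes after Grimme gives each vibration an entropy between that of a harmonic oscillator and that of a free rotor, closer to the rotor the softer the vibration, while zero-point energy and enthalpy remain harmonic. On the scale of free energy (1 atm, 298 K, Grimme's treatment of low modes), the barrier counted from the separate molecules lies 14.2 kcal/mol above its value in electronic energy. For this kind of energy the step has a barrier of 17.1 kcal/mol above the separate molecules, in free energy.

From where is the count taken? Two partners offer the separated molecules and also the bound pair that the substrate and the allyl bromide form. The same saddle point carries a barrier of 16.3 kcal/mol above the partners' complex, in electronic energy. The electronic barrier is 13.4 kcal/mol higher from the complex of the two partners than from the separate molecules. The free-energy counterpart is a barrier of 16.4 kcal/mol above the partners' complex, in free energy. The potential was fitted to ωB97M-V with def2-TZVPD.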